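`C[CH2:3][CH2:7][CH:10](C)[C:4](O)(O)[OH:14]>>O[C:4](O)=[O:14].C[CH:10]=[CH2:7].C[CH3:3]` is the first reaction, and `C[N:5]1[C:1](O)=[CH:15][CH:12](C)[NH:8]1>>C/[N:5]=[NH+:8]\[CH-:12]C.[OH+]=[C:1]=[CH-:15]` is the second reaction. How close together lie the barrier of a trihydroxy carbon on an alkyl chain falling apart into three molecules and the barrier of a five-membered ring with two adjacent nitrogen atoms opening into two fragments, at the start and at the end of the series from electronic energy to free energy?

The first reaction starts from an open-chain molecule of nine heavy atoms, six carbons and three oxygens. Its main chain begins at C4, a carbon that bears three hydroxyl groups, one of which is O14 with its hydrogen H14. C4 is joined to C10, a methine carbon with a methyl branch. From C10 the chain runs on to the methylene carbon C7, then to the methylene carbon C3, and it ends in a methyl group. The molecule has no ring and no double bond, and it carries no formal charge. One bond forms and three break. C3-H14 forms and O14-H14 breaks, and H14 thereby passes from the oxygen on C4 to the methylene carbon C3. C4-C10 breaks, which parts the trihydroxy carbon from the branched carbon. C7-C3 breaks as well, which cuts the chain between its two methylene carbons. In the same step C4-O14 rises to a double bond and C10-C7 rises to a double bond. The reacting atoms H14, O14, C4, C10, C7 and C3 form a ring of six atoms at the transition state. Three molecules stand on the right-hand side. C4 and O14 end up in carbonic acid, where O14 is the carbonyl oxygen and the two other hydroxyl groups of the reactant stay on C4. C10 and C7 end up in propene, with the former methyl branch still on C10. C3 ends up in ethane, bearing the former H14 and joined to the former terminal methyl group. The right-hand side holds a carbon-oxygen double bond and a carbon-carbon double bond that the reactant lacks, and nothing on it is charged.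

The second reaction starts from a ring instead. Eight heavy atoms make up the molecule, five carbons, two nitrogens and one oxygen, and five of them form the ring: N5, C1, C15, C12 and N8. The two nitrogen atoms sit next to each other. N5 bears a methyl group and N8 bears a hydrogen. C1 bears a hydroxyl group and holds the ring's one double bond, to C15, which bears a hydrogen. C12 bears a hydrogen and a methyl group, and it links C15 to N8. Two bonds break and none forms. C12-C15 breaks on one side of the carbon pair C1 and C15, and N5-C1 breaks on the other side, so that the pair leaves the ring as a unit. Every hydrogen stays on the atom that carries it in the reactant. What remains of the ring is an open chain, N5, N8 and C12, with a methyl group at each end. Both fragments on the right-hand side are drawn with formal charges. In the chain fragment the two nitrogen atoms are drawn with a double bond between them, N8 keeps its hydrogen and carries a plus charge, and C12 carries a minus charge. In the two-carbon fragment C1 stands between two double bonds, one to C15 and one to the oxygen; the oxygen keeps its hydrogen and carries a plus charge, and C15 carries a minus charge. Each fragment is neutral overall, one plus against one minus.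

Read side by side, the two drawings share an outline: a single neutral molecule on the left-hand side, and several species on the right-hand side that between them hold all its atoms. Both reactions also break at least one carbon-carbon bond, and in both every methyl group stays intact. The contrasts lie in what opens and what comes out. The first reaction opens a chain and gives three uncharged molecules; the second reaction opens a ring and gives two fragments with formal charges. The first reaction holds carbon, oxygen and hydrogen alone, and the second reaction has two nitrogen atoms as well. In the first reaction a hydrogen changes its partner, from oxygen to carbon; in the second reaction every hydrogen keeps its partner. Read at the named atoms, one or more of the bonds that form or break in the first reaction end at a hydrogen atom, in the second reaction none does; both start from one molecule and end as more than one; the two are paired because their electronic barriers lie within 5.0 kcal/mol, their heavy atoms within three, they share no molecule and are not of one class. The reactant of the first reaction has fourteen bonds to hydrogen, and the reactant of the second reaction has ten.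

Each barrier is counted from the minimum at the reactant end of the path; all stand at ωB97M-V/def2-TZVP on geometries from B3LYP-D3(BJ)/def2-SVP in the gas phase. A frequency calculation at B3LYP-D3(BJ)/def2-SVP gives the zero-point and thermal terms; the temperature is 298.15 K. For the first reaction, in kcal/mol: 93.0 in electronic energy, 87.6 with zero-point energy, 87.6 as an enthalpy, 87.6 as a free energy (harmonic, 1 atm), 87.7 as a free energy (low modes after Grimme, 1 M). From electronic energy to free energy, the second reaction's barrier in kcal/mol reads 92.8 (electronic energy), 89.4 (zero-point energy added), 90.1 (enthalpy), 88.6 (free energy, harmonic, 1 atm), 88.7 (free energy, low modes after Grimme, 1 M).

Each drawing has one molecule on its left-hand side. Moving the standard state from 1 atm to 1 M leaves both free-energy barriers as they are: in each reaction one species goes in and one saddle point comes out. What is left of the last step once the standard state is set aside, +0.1 in the first reaction and +0.1 kcal/mol in the second, is the low modes' treatment after Grimme.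

The two barriers lie within 1.0 kcal/mol of each other at both ends of the series, in electronic energy and in free energy (low modes after Grimme, 1 M). Zero-point energy changes the first reaction's barrier less the second's by -2.0, the step to enthalpy by -0.7, the step to free energy by +1.5 and the last step by 0.0 kcal/mol: -1.2 kcal/mol in all, from +0.2 kcal/mol in electronic energy to -1.0 kcal/mol in free energy (low modes after Grimme, 1 M); a plus raises the first reaction's barrier against the second's. No other step moves the gap as far as zero-point energy does; in 81 of every 100 pairs of this kind (a hydrogen at the changing bonds in one reaction alone; both from one molecule to more than one) drawn as this one is, computed alike, in which one step leads at all, the same step leads; zero-point energy and the step to free energy pull against each other. With zero-point energy the first reaction's barrier changes by -5.4 and the second reaction's by -3.4 kcal/mol: the lower step, by 2.0 kcal/mol, is the first reaction's.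

O14-H14 sits in one of the three hydroxyl groups on C4, the carbon at the end of the drawn chain. Above 2,500 cm-1 the first reaction has fourteen modes in the reactant and thirteen at the saddle point, the second ten and ten; in both the first count equals the number of bonds to hydrogen atoms; O14-H14, the one bond to hydrogen that breaks in the first reaction, stands beside one such mode that is missing at its saddle point; the second reaction has no bond to hydrogen that breaks and keeps every such mode. Both reactants carry methyl hydrogens and hydroxyl hydrogens; for the stretches of their bonds to hydrogen and for everything else, the modes above 2,500 cm-1 move the first reaction's barrier by -4.9 and the second's by +0.3 kcal/mol: the first reaction's part is the lower by 5.2 kcal/mol; all other modes together move the first's by -0.5 and the second's by -3.7 kcal/mol. The pair at hand carries H14 at its changing bonds, and as in 82 of 100 pairs of this kind, the reaction with a hydrogen among the atoms whose bonds form or break has the lower zero-point step; this share is counted over all pairs of the kind, and asks only which zero-point step is the lower. The modes above 2,500 cm-1 are the stretches of the bonds to hydrogen; in the first reaction the hydrogen whose bond breaks has no such stretch at the saddle point, and that stretch's zero-point energy comes off the barrier; the modes above 2,500 cm-1 put 5.2 kcal/mol between the two zero-point steps, and all other modes together take back 3.2 kcal/mol of it.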